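`[c:4]1([Cl:5])cnn(c1-c1coc(c1)C(N[C@H]1CNC[C@@H]1c1ccc(F)c(c1)F)=O)C.c1cc(F)cc[c:7]1[O-:3]`

What does it cost to change the partner of C4 in this step: `[c:4]1([Cl:5])cnn(c1-c1coc(c1)C(N[C@H]1CNC[C@@H]1c1ccc(F)c(c1)F)=O)C.c1cc(F)cc[c:7]1[O-:3]>>Fc1c(F)cc(cc1)[C@H]1CNC[C@@H]1NC(=O)c1cc(-c2[c:4](cnn2C)[O:3][c:7]2ccc(F)cc2)co1.[Cl-:5]`? The drawing shows an attack by an anionic nucleophile at a halogen-bearing aromatic carbon. The substrate holds a five-membered ring with two adjacent nitrogens, one of them carrying a methyl group. C4 belongs to that ring and bears Cl5; of the two ring carbons bonded to it, one carries a hydrogen and the other a furan ring with an amide on it. The 4-fluorophenoxide has its formal negative charge on O3, and O3 is bonded to C7 of a benzene ring with fluorine para to C7. As drawn, C4-O3 forms and C4-Cl5 breaks.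

How long are these two bonds at the transition state? For comparison, the reactant has C4-Cl5 at 1.71 Å at the path's start. The transition state shows 1.69 Å for C4-O3 and 1.89 Å for C4-Cl5 at the saddle. The product has C4-O3 measuring 1.37 Å in the path's last minimum.

Lengths leave open how much bonding each contact carries. Here GFN2-xTB gave both the charges and the Wiberg bond orders. The two contacts on C4 show C4-O3 with a bond order of 0.57 at the saddle and C4-Cl5 with a bond order of 0.76. O3 keeps its bond to C7, which shows C7-O3 with a bond order of 1.18. Which partner supplies the electrons? The 4-fluorophenoxide has given up charge at the transition state, and the substrate has taken up charge at the transition state.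

How high, then, is the price? For the energies, numbers mean gas-phase electronic energy, counted from the two partners' complex, save where noted. The neural network potential OrbMol v2 supplied the structures and energies. The step demands a 32.5 kcal/mol barrier. And where does it finish? This step has a reaction energy that comes to -35.4 kcal/mol between the path's two minima, the products lying together as one complex. The barrier comes from a single starting conformer. The potential was fitted to ωB97M-V/def2-TZVPD. To match DFT on steps of this kind, the energy of the saddle point was lowered by three tenths of a kcal/mol.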